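Bonds to make and break in `CCC/[C:1]([CH:2]=[C:5](C)[CH3:3])=[N:4]\C>>CCC/[C:1](=[CH:2]/[C:5](C)=[CH2:3])[NH:4]C`: H3-N4 forms and H3-C3 breaks. One hydrogen, H3, leaves the methyl carbon C3 and ends up on the imine nitrogen N4. Reading along the chain, C3 sits on C5, C5 is double-bonded to C2, C2 is joined to C1, and C1 is double-bonded to N4. C5 also carries a second methyl group, C1 carries the propyl chain, and N4 has its own methyl group.

In the product the double bonds have moved along the chain: C3-C5 rises to a double bond, C2-C1 rises to a double bond, C5-C2 drops to a single bond and C1-N4 drops to a single bond. C3 is now a methylene end, and nitrogen has H3, its methyl group and C1 as neighbours. The carbon skeleton stays in one piece.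

As drawn, from left to right, this step is a [1,5] sigmatropic shift of hydrogen from a methyl group, cis to the imine carbon and facing the lone pair of nitrogen, to the nitrogen of a 1-azadiene, giving a dienamine.

What does it cost to carry H3 across? How far does that number differ from one level to the next? Where does the dispersion term come in? And how large is the energy gap between reactant and product at each level? The saddle point and the minima on both sides were optimised at B3LYP-D3(BJ)/def2-SVP, and every other level here is a single point on those geometries. The setting, unless another is named: electronic energy, B3LYP-D3(BJ)/def2-SVP, the gas phase, with a barrier measured from the reactant at its lowest located minimum.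

Shifts first, taking one functional after another and one basis set after another. Opening the row, from B3LYP-D3(BJ)/def2-SVP to B3LYP/6-31G(d)//B3LYP-D3(BJ)/def2-SVP the barrier, counted from the reactant at its lowest located minimum, rises by 4.3 kcal/mol; both barriers are in electronic energy in the gas phase. For the pair of levels on the geometry's own basis set, at B3LYP-D3(BJ)/def2-SVP, in electronic energy, the D3(BJ) dispersion term moves the barrier, counted from the reactant at its lowest located minimum, by 0.5 kcal/mol: the two values count as about the same. Next in the row, from B3LYP-D3(BJ)/def2-SVP to M06-2X/6-311+G(d,p)//B3LYP-D3(BJ)/def2-SVP the barrier, counted from the reactant at its lowest located minimum, rises by 3.7 kcal/mol; both barriers are in electronic energy in the gas phase. Then, for the first of two basis sets on one functional, from B3LYP-D3(BJ)/def2-SVP to ωB97X-D/6-311+G(d,p)//B3LYP-D3(BJ)/def2-SVP the barrier, counted from the reactant at its lowest located minimum, rises by 3.3 kcal/mol; both barriers are in electronic energy in the gas phase. And on the second of those basis sets, from B3LYP-D3(BJ)/def2-SVP to ωB97X-D/def2-TZVP//B3LYP-D3(BJ)/def2-SVP the barrier, counted from the reactant at its lowest located minimum, rises by 3.5 kcal/mol; both barriers are in electronic energy in the gas phase.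

Now the barriers themselves, in the same order of levels, with the geometry's own level at the head. On the geometries optimised at B3LYP-D3(BJ)/def2-SVP, the saddle point's and those of the minima on both sides, the barrier in electronic energy above the reactant at its lowest located minimum in the gas phase comes to 23.1 kcal/mol at B3LYP-D3(BJ)/def2-SVP, 27.4 kcal/mol at B3LYP/6-31G(d), 23.6 kcal/mol at B3LYP/def2-SVP, 26.8 kcal/mol at M06-2X/6-311+G(d,p), 26.4 kcal/mol at ωB97X-D/6-311+G(d,p) and 26.6 kcal/mol at ωB97X-D/def2-TZVP.

Now the reaction energies, again entry by entry. The row opens with a 1.9 kcal/mol reaction energy at B3LYP-D3(BJ)/def2-SVP in the gas phase, in electronic energy, between the reactant and the product, each at its lowest located minimum. The single points continue it with a 6.2 kcal/mol reaction energy at B3LYP/6-31G(d)//B3LYP-D3(BJ)/def2-SVP in the gas phase, in electronic energy, between the reactant and the product, each at its lowest located minimum, then a 2.3 kcal/mol reaction energy at B3LYP/def2-SVP//B3LYP-D3(BJ)/def2-SVP in the gas phase, in electronic energy, between the reactant and the product, each at its lowest located minimum. Next stands a 2.4 kcal/mol reaction energy at M06-2X/6-311+G(d,p)//B3LYP-D3(BJ)/def2-SVP in the gas phase, in electronic energy, between the reactant and the product, each at its lowest located minimum. The row closes with a 2.5 kcal/mol reaction energy at ωB97X-D/6-311+G(d,p)//B3LYP-D3(BJ)/def2-SVP in the gas phase, in electronic energy, between the reactant and the product, each at its lowest located minimum and a 2.5 kcal/mol reaction energy at ωB97X-D/def2-TZVP//B3LYP-D3(BJ)/def2-SVP in the gas phase, in electronic energy, between the reactant and the product, each at its lowest located minimum.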